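In `N#Cc1ccc([C:11]2=[CH:8][CH2:7][CH:2]=[CH:10][CH2:4]2)cc1>>N#Cc1ccc(-[c:11]2[cH:8][cH:7][cH:2][cH:10][cH:4]2)cc1.[H][H]`, a para-cyanophenyl group sits on C11, and C11 is bonded to C4, one of the two carbons from which hydrogen leaves; the other, C7, has C8 and C2 as its ring neighbours, each a methine carbon of a double bond. As drawn, from left to right, this step is a loss of dihydrogen from a cyclohexa-1,4-diene to an arene. The ring of the reactant has six carbons. C4 and C7 are its methylene carbons, three ring bonds apart in either direction. The C7-H7 bond breaks, the C4-H4 bond breaks, and H7 and H4 are joined in the new H7-H4 bond. C7 and C4 each carry one hydrogen in the product. The double bonds of the reactant's ring are C8-C11 and C10-C2, and C7-C8, C7-C2, C11-C4 and C4-C10 are among its single bonds. The product has these as ring bonds of a benzene ring, joined through C11 to the para-cyanophenyl ring. Nothing was optimised in a solvent model: the gas-phase geometries are kept, and the energy in such a model is computed on them as they are; the zero of every barrier is the reactant at its lowest located minimum; barriers are told in electronic energy, at B3LYP-D3(BJ)/def2-SVP. In a conductor-like polarizable continuum model of acetonitrile this step's barrier is 46.0 kcal/mol; in the SMD (solvation model based on density) continuum model of acetonitrile it is 46.2 kcal/mol; that makes a shift of +0.2 kcal/mol. With 117 steps of this class counted, this change of model moves the barrier by +0.3 kcal/mol in the median; +0.2 kcal/mol to +0.3 kcal/mol covers eight of ten steps; this step belongs to those counted and lies at the lower edge of that span. When a further step of the class is taken up, the class's rule gives that step's barrier in the SMD model of acetonitrile as the one in the conductor-like model of acetonitrile plus 0.3 kcal/mol; the margin on that is 0.1 kcal/mol, the span's greatest distance from the median; the margin is on the shift alone, not on how true either model is. Taking this step as the case, 46.0 kcal/mol plus 0.3 kcal/mol is 46.3 kcal/mol; computed in the SMD model of acetonitrile, the barrier is 46.2 kcal/mol, so that 0.1 kcal/mol lies between the two, inside the margin; had nothing been added, 0.2 kcal/mol would lie between the two.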